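How far along its path does the saddle point of this step lie, and where does that place it among the steps of its class?

At the reactant end of the path, before any bond has started to change, the two partners still have their drawn forms. The reaction as drawn is `C=C/[CH:4]=[N+:2](/C)[CH2-:8].FC(F)(F)[CH:5]=[CH2:6]>>C=C[C@@H:4]1[N:2](C)[CH2:8][CH2:6][C@H:5]1C(F)(F)F`. The step drawn here, read from left to right, is a 1,3-dipolar cycloaddition of an azomethine ylide to an alkene.

The azomethine ylide is `C=C/[CH:4]=[N+:2](\[CH2-:8])C`. Its three-atom unit runs from C4 through N2 to C8. N2 carries the formal positive charge and a methyl group. C8 carries the formal negative charge and is a methylene carbon. C4 is doubly bonded to N2 and bears one hydrogen and a vinyl group, whose carbon-carbon double bond stands right next to this reacting atom. The alkene is `[CH2:6]=[CH:5]C(F)(F)F`. Its reacting double bond is C5-C6. C5 bears one hydrogen and a trifluoromethyl group, and C6 is a methylene end.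

Each end of the three-atom unit takes one carbon of the alkene. C4 bonds to C5, the carbon with the trifluoromethyl group, and C8 bonds to C6, the methylene end. So two new carbon-carbon bonds form: C4-C5 and C8-C6. C4-N2 drops to a single bond, and C5-C6 drops to a single bond. N2-C8 is drawn as a single bond on both sides of the arrow. No bond is drawn as broken outright, and the double bond of the vinyl group is carried through unchanged.

The product is `C=C[C@H:4]1[C@H:5](C(F)(F)F)[CH2:6][CH2:8][N:2]1C`, a neutral molecule in which the formal charges on N2 and C8 are gone. Its five-membered ring holds one nitrogen and four carbons, in the sequence N2, C4, C5, C6, C8. The methyl group stays on N2, the vinyl group on C4 and the trifluoromethyl group on C5. The two substituted ring carbons, C4 and C5, are neighbours and are drawn as stereocentres, while C6 and C8 are neighbouring methylene carbons of the ring.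

At the saddle point the reacting atoms form a ring of five atoms, and the shape is endo. The bonds to follow along the path are the two forming ones, C4-C5 and C8-C6.

How far a bond has come means the share that it has made of its change in Wiberg bond order between the path's two ends; energies are electronic, at B3LYP-D3(BJ)/def2-SVP, in the gas phase, counted from the complex of the two partners. The barrier comes to 2.1 kcal/mol, the reaction energy to -50.9 kcal/mol. The saddle point in numbers: C4-C5 2.63 Å (bond order 0.18) and C8-C6 2.35 Å (bond order 0.30). The 258 steps of its class, computed alike, have a median of 27% for how far the two forming bonds have come at the saddle point, and eight of ten lie between 20% and 30%; here it is 20% on the mean: this step lies at the lower edge of that span, within a point of its end. These steps split at their median reaction energy, -43.0 kcal/mol: the more downhill half has its saddle points at a median of 26%, the other half at 27%: within a point of each other: in this class the two halves do not part; this step is of the more downhill half. Beside two other classes computed alike, from the most downhill on, each with its median reaction energy and the median of how far the bonds have come at its saddle points: this step's own class, 258 steps: -43.0 kcal/mol, 27%; 415 steps of the kind a 1,3-dipolar cycloaddition of a nitrone to an alkene: -20.9 kcal/mol, 39%; 71 steps of the kind a 1,3-dipolar cycloaddition of nitrous oxide to an alkene: +0.9 kcal/mol, 42%. Eight of ten or more of the steps of this step's class keep within 7 points of its median; allow for as much on a next step of the class. For steps of this kind the more reliable ωB97M-V/def2-TZVP puts the reaction energy about 9 kcal/mol lower than B3LYP-D3(BJ)/def2-SVP does, which would make it about -60 kcal/mol for this step. At ωB97M-V/def2-TZVP the median reaction energy for this step's class would be about -52 kcal/mol in place of -43.0 kcal/mol. At ωB97M-V/def2-TZVP the median reaction energy for the 1,3-dipolar cycloaddition of nitrous oxide to an alkene would be about -5 kcal/mol in place of +0.9 kcal/mol, so over half of the steps counted for it are downhill, not uphill.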